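Student: My notes give several barriers for this one step, so which number is the barrier?

Tutor: Begin with the structures, before any energy: `c1([c:6]([O-:2])[nH]nc1-c1ccc(cc1)F)/N=N/c1cccnc1.C[CH2:7][Br:5]>>c1c(cncc1)/N=N/c1[c:6]([nH]nc1-c1ccc(cc1)F)[O:2][CH2:7]C.[Br-:5]`. The substrate holds a five-membered ring with two adjacent nitrogens. That ring also bears a para-fluorophenyl group and an azo group, and the azo group links it to a pyridine ring. O2 carries the negative charge and sits on C6. One neighbour of C6 is a ring nitrogen with a hydrogen on it, and the other is the ring carbon with the azo group. In the bromoethane, C7 is a methylene carbon bonded to a methyl group and to Br5. As drawn, O2-C7 forms and C7-Br5 breaks, and bromide appears among the products. In kind, the step is an SN2 attack on an alkyl halide by an aryloxide.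

Three questions are open. How high is the saddle point, in which kind of energy, and from which zero? We need one convention to begin with: energies are gas-phase electronic energy, counted from the isolated molecules, where nothing else is named. The coordinates and energies stem from OrbMol v2, which is a neural network potential. On that footing the calculation gives the step a barrier of 9.6 kcal/mol, in electronic energy, above the isolated molecules. The barrier is that of one starting conformer.

Now take the kind of energy. The treatment of low modes after Grimme gives each vibration an entropy between that of a harmonic oscillator and that of a free rotor, closer to the rotor the softer the vibration, while zero-point energy and enthalpy stay harmonic. The barrier measured from the isolated molecules climbs by 13.2 kcal/mol when free energy (low modes treated after Grimme, 1 atm and 298 K) takes the place of electronic energy. The step then carries a barrier of 22.8 kcal/mol, in free energy, above the separated molecules.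

From where is the barrier counted? Two partners offer two zeros: the isolated molecules, or the pair lying in contact as one minimum. The electronic barrier is 11.0 kcal/mol higher from the complex of the two partners than from the separate molecules. The calculation's figure for the pair is a barrier of 20.6 kcal/mol, in electronic energy, above the two partners' complex. Beside it stands a barrier of 21.4 kcal/mol, in free energy, above the complex of both partners. The potential imitates ωB97M-V/def2-TZVPD.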